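In the drawn reaction `COC(=O)[C@]1(NC(C)=O)C[C@H:2]2[C:5](=O)[O:8][C@@H:7]1[CH:4]=[CH:1]2>>O=[C:5]=[O:8].COC(=O)[C@]1(NC(C)=O)C[CH:2]=[CH:1][CH:4]=[CH:7]1`, C2 carries one hydrogen, a ring methylene group, the lactone carbonyl carbon C5 and the alkene carbon C1, whereas C7 carries one hydrogen, the lactone oxygen O8, the alkene carbon C4 and a ring carbon bearing a methyl ester group and an acetylamino group. As drawn, from left to right, this step is a retro-Diels-Alder loss of carbon dioxide from the bicyclic adduct of a 2-pyrone and an alkene. The reactant `COC(=O)[C@]1(NC(C)=O)C[C@@H:2]2[CH:1]=[CH:4][C@H:7]1[O:8][C:5]2=O` has C2 and C7 as its bridgeheads. Three bridges of two atoms join them: C1 and C4, linked by a double bond; C5 and O8, the lactone link; and the methylene carbon with the substituted ring carbon. Two molecules stand on the product side. Carbon dioxide, `O=[C:5]=[O:8]`, consists of C5, O8 and the carbonyl oxygen of the lactone. The other product, `COC(=O)[C@@]1(NC(C)=O)[CH:7]=[CH:4][CH:1]=[CH:2]C1`, is a cyclohexadiene, a six-membered carbon ring with two conjugated double bonds. Two bonds break: C2-C5 and C7-O8. The drawing shows no new bond between atoms that are unbonded in the reactant. C2-C1 rises to a double bond, and C4-C7 rises to a double bond. C1-C4 drops to a single bond. O8-C5 rises to a double bond. C2 and C7, each bonded to four atoms in the reactant, are each bonded to three atoms in the diene. Both are stereocentres in the reactant and neither is one in the diene, where the ring carbon bearing the ester and acetylamino groups is the sole stereocentre. Both levels are run on one set of geometries, from B3LYP-D3(BJ)/def2-SVP; the comparison is of electronic energies in the gas phase; a reaction energy is the difference between the separate, relaxed molecules of the two sides. At B3LYP-D3(BJ)/def2-SVP this step's reaction energy is -3.1 kcal/mol; at ωB97M-V/def2-TZVP it is -2.0 kcal/mol; that is a shift of +1.1 kcal/mol. Within the class, over 384 counted steps, the shift has a median of +1.5 kcal/mol, eight of ten from +0.7 kcal/mol to +2.7 kcal/mol; among those counted, this step lies inside that span. On a further step of the class, the class's rule gives its reaction energy at ωB97M-V/def2-TZVP as the one at B3LYP-D3(BJ)/def2-SVP plus 1.5 kcal/mol, give or take 1.2 kcal/mol, as far as that span reaches from the median; such a margin covers the move from one level to the other and says nothing of the error left at the second. For this step the rule yields -3.1 kcal/mol plus 1.5 kcal/mol, that is -1.6 kcal/mol; the calculation at ωB97M-V/def2-TZVP has -2.0 kcal/mol; 0.4 kcal/mol apart, inside the margin.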